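Question: how high is the barrier of the step below, and how many correct numbers can one saddle point carry?

The step as drawn is `CCC(=O)[C:8]#[N+:7][N-:1]C.c1csc([CH:4]=[O:5])c1>>CCC(=O)[C:8]1=[N:7][N:1](C)[C@@H:4](c2cccs2)[O:5]1`. In the nitrile imine `CCC(=O)[C:8]#[N+:7][N-:1]C`, C8 carries a carbonyl group with an ethyl chain on it, N7 stands between C8 and N1 with a formal positive charge, and N1 carries a methyl group and a formal negative charge. In the aldehyde `c1csc([CH:4]=[O:5])c1`, C4 bears one hydrogen, O5 and a thiophene ring. Two bonds form, C8-O5 and N1-C4, and they close a ring of five atoms: C8, N7, N1, C4 and O5. O5-C4 drops to a single bond, and C8-N7 is drawn as a triple bond on the left and a double bond on the right.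

The step drawn here, read from left to right, is a 1,3-dipolar cycloaddition of a nitrile imine to a carbonyl group.

Three things are open. How high is the barrier? What happens to the number when one kind of energy takes the place of another? What happens when the count starts from another point?

Unless something else is named, an energy here is an electronic energy at ωB97M-V/def2-TZVP on geometries from B3LYP-D3(BJ)/def2-SVP in the gas phase and a barrier is counted from the separated molecules. The calculation gives the step a 5.1 kcal/mol barrier at ωB97M-V/def2-TZVP//B3LYP-D3(BJ)/def2-SVP in the gas phase, in electronic energy, above the separated molecules.

Zero-point energy is the vibrational energy that a molecule keeps in its lowest vibrational state. With this term the step has a 6.4 kcal/mol barrier at ωB97M-V/def2-TZVP//B3LYP-D3(BJ)/def2-SVP in the gas phase, in electronic energy with zero-point energy, above the separated molecules. The next kind of energy brings a 5.9 kcal/mol barrier at ωB97M-V/def2-TZVP//B3LYP-D3(BJ)/def2-SVP in the gas phase, in enthalpy, above the separated molecules. Free energy comes after that, and the step then has a 20.1 kcal/mol barrier at ωB97M-V/def2-TZVP//B3LYP-D3(BJ)/def2-SVP in the gas phase, in free energy (harmonic, 1 atm), above the separated molecules. Under the treatment of low modes the computed value is a 20.7 kcal/mol barrier at ωB97M-V/def2-TZVP//B3LYP-D3(BJ)/def2-SVP in the gas phase, in free energy (low modes after Grimme, 1 atm), above the separated molecules. A change of standard state yields an 18.2 kcal/mol barrier at ωB97M-V/def2-TZVP//B3LYP-D3(BJ)/def2-SVP in the gas phase, in free energy (harmonic, 1 M), above the separated molecules. Both changes at once yield an 18.8 kcal/mol barrier at ωB97M-V/def2-TZVP//B3LYP-D3(BJ)/def2-SVP in the gas phase, in free energy (low modes after Grimme, 1 M), above the separated molecules.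

So far every count has started from the separated molecules. The two partners can also meet in a complex, and that complex is a second starting point. Counted from the complex of the two partners the barrier in electronic energy at B3LYP-D3(BJ)/def2-SVP in the gas phase is 11.7 kcal/mol higher than counted from the separated molecules. One caution: in a basis of this size each partner borrows the other's basis functions once the two are close, which lowers the complex and the transition state by a few kcal/mol against the separated molecules (basis-set superposition). How high does the saddle point stand above the complex? Counted this way, the calculation has a 14.0 kcal/mol barrier at ωB97M-V/def2-TZVP//B3LYP-D3(BJ)/def2-SVP in the gas phase, in electronic energy, above the complex of the two partners. For free energy the same count yields a 16.1 kcal/mol barrier at ωB97M-V/def2-TZVP//B3LYP-D3(BJ)/def2-SVP in the gas phase, in free energy (harmonic, 1 atm), above the complex of the two partners. The low-mode treatment yields a 15.3 kcal/mol barrier at ωB97M-V/def2-TZVP//B3LYP-D3(BJ)/def2-SVP in the gas phase, in free energy (low modes after Grimme, 1 atm), above the complex of the two partners.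

Where does the step lead? The product `CCC(=O)[C:8]1=[N:7][N:1](C)[C@@H:4](c2cccs2)[O:5]1` holds the new ring, with the thiophene ring on C4, the methyl group on N1 and the carbonyl group on C8. The step shows a -40.4 kcal/mol reaction energy at ωB97M-V/def2-TZVP//B3LYP-D3(BJ)/def2-SVP in the gas phase, in electronic energy, between the minima at the two ends of the path. The path has a -32.4 kcal/mol reaction energy at B3LYP-D3(BJ)/def2-SVP in the gas phase, in electronic energy, between the minima at the two ends of the path.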